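Student: When somebody quotes "the barrier" of this cycloaddition, which number do they mean?

Tutor: Let us start with what the drawing shows. In `COc1ccc(/[CH:4]=[N+:8](/C)[O-:2])cc1` the carbon C4 carries a hydrogen and the para-methoxyphenyl ring, N8 carries a methyl group and the formal positive charge, and O2 carries the formal negative charge. In `C[C:1]#[CH:7]` the carbon C1 bears a methyl group and C7 bears only a hydrogen. The product `COc1ccc([C@@H:4]2[N:8](C)[O:2][C:1](C)=[CH:7]2)cc1` has a ring of five atoms. To get there, C4-C7 forms and O2-C1 forms, the double bond C4-N8 drops to a single bond, and the triple bond C7-C1 drops to a double bond.

Before any number, here is what one would expect from the structures alone. The forecaster reasoned that the aryl ring stabilises the dipole, and that this conjugation would have to be given up as C4 becomes tetrahedral. The forecaster thought that propyne, lacking an activating group, should offer only a moderate frontier orbital gap, so it expected a raised barrier. For the reaction energy, the forecaster argued that two pi bonds would be traded for two sigma bonds. It thought that the lost conjugation and the new ring should temper that gain, yet it still expected a strongly downhill step.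

Now the convention: the level is ωB97M-V/def2-TZVP//B3LYP-D3(BJ)/def2-SVP in the gas phase and the energies are given in electronic energy, unless something else is named; a barrier is counted from the separated molecules. For this saddle point the calculation finds a 16.4 kcal/mol barrier in electronic energy above the separated molecules at ωB97M-V/def2-TZVP//B3LYP-D3(BJ)/def2-SVP in the gas phase. On the height of the climb, the blind forecast of 24.0 kcal/mol for the barrier in electronic energy above the separated molecules at ωB97M-V/def2-TZVP//B3LYP-D3(BJ)/def2-SVP in the gas phase was 7.6 kcal/mol too high. Across the whole step there is a -46.5 kcal/mol reaction energy in electronic energy between the separate, relaxed molecules of the two sides at ωB97M-V/def2-TZVP//B3LYP-D3(BJ)/def2-SVP in the gas phase. The blind forecast of -46.0 kcal/mol for the reaction energy in electronic energy between the separate, relaxed molecules of the two sides at ωB97M-V/def2-TZVP//B3LYP-D3(BJ)/def2-SVP in the gas phase was 0.5 kcal/mol too high, which counts as a hit.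

That is one barrier; the same saddle point has others. Begin with the kind of energy. As a start, going from electronic energy to electronic energy with zero-point energy at B3LYP-D3(BJ)/def2-SVP in the gas phase moves the barrier, counted from the separated molecules, by 0.9 kcal/mol, which counts as about the same. Next, going from electronic energy to enthalpy at B3LYP-D3(BJ)/def2-SVP in the gas phase moves the barrier, counted from the separated molecules, by 0.4 kcal/mol, which counts as about the same. The free energy is another matter: going from electronic energy to free energy (harmonic, 1 atm) at B3LYP-D3(BJ)/def2-SVP in the gas phase raises the barrier, counted from the separated molecules, by 12.4 kcal/mol. With the low modes treated after Grimme, the same saddle point stands at a 29.3 kcal/mol barrier in free energy (low modes after Grimme, 1 atm) above the separated molecules at ωB97M-V/def2-TZVP//B3LYP-D3(BJ)/def2-SVP in the gas phase. Then comes the standard state. For dissolved species the standard state of a free energy is a concentration of one mole per litre for each species, in place of a gas at one atmosphere. In that convention the computed value is a 26.9 kcal/mol barrier in free energy (harmonic, 1 M) above the separated molecules at ωB97M-V/def2-TZVP//B3LYP-D3(BJ)/def2-SVP in the gas phase.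

Last, the level of theory, with the geometries kept fixed: on the geometries optimised at B3LYP-D3(BJ)/def2-SVP, the saddle point's and those of the minima on both sides, the barrier in electronic energy above the separated molecules in the gas phase comes to 12.4 kcal/mol at B3LYP-D3(BJ)/def2-SVP, 15.3 kcal/mol at PBE0-D3(BJ)/def2-TZVP, 14.6 kcal/mol at ωB97X-D/def2-SVP, 19.4 kcal/mol at ωB97X-D/def2-TZVP and 16.4 kcal/mol at ωB97M-V/def2-TZVP.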